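I start with what is drawn. In `C[CH2:4][OH:8]`, C4 carries the oxygen O8, a methyl group, the hydrogen H4 and one further hydrogen, and O8 carries H8. In `CCC[CH:2]=[O:5]`, C2 carries a propyl chain and one hydrogen, and it is doubly bonded to O5. No third molecule stands on either side of the arrow.

The whole step reads `C[CH2:4][OH:8].CCC[CH:2]=[O:5]>>C[CH:4]=[O:8].CCC[CH2:2][OH:5]`. H4 leaves C4 and lands on C2. H8 leaves O8 and lands on O5. So H4-C4 and O8-H8 break, while H4-C2 and H8-O5 form. C4-O8 rises to a double bond. C2-O5 drops to a single bond. The left-hand alcohol ends as `CC=O`, and its partner ends as `CCCCO`.

The step drawn here, read from left to right, is an uncatalysed transfer of two hydrogens from an alcohol to a carbonyl group.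

Now I fix where the structures come from. The saddle point and the minima on both sides were optimised at B3LYP-D3(BJ)/def2-SVP in the gas phase. Every other level is a single point on those geometries. I have three questions. How high is the saddle point at the geometry's own level? What does each other level give for it? How far does each of those numbers lie from the geometry's own?

Unless something else is named, an energy here is an electronic energy at B3LYP-D3(BJ)/def2-SVP in the gas phase and a barrier is counted from the separated molecules.

I begin with the geometry's own level, and the calculation finds a barrier of 20.6 kcal/mol at B3LYP-D3(BJ)/def2-SVP in the gas phase, in electronic energy, above the separated molecules. I take the other basis set next, and that single point yields a barrier of 23.6 kcal/mol at B3LYP-D3(BJ)/6-31G(d)//B3LYP-D3(BJ)/def2-SVP in the gas phase, in electronic energy, above the separated molecules. I stay on that basis set and turn to a second functional, which brings a barrier of 26.8 kcal/mol at M06-2X/6-31G(d)//B3LYP-D3(BJ)/def2-SVP in the gas phase, in electronic energy, above the separated molecules. A third functional, on the basis set of the geometry, brings a barrier of 24.2 kcal/mol at ωB97X-D/def2-SVP//B3LYP-D3(BJ)/def2-SVP in the gas phase, in electronic energy, above the separated molecules.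

Now the two sides of the step, in the order I just used. I begin with a 0.3 kcal/mol reaction energy at B3LYP-D3(BJ)/def2-SVP in the gas phase, in electronic energy, between the separate, relaxed molecules of the two sides. Next comes a 0.5 kcal/mol reaction energy at B3LYP-D3(BJ)/6-31G(d)//B3LYP-D3(BJ)/def2-SVP in the gas phase, in electronic energy, between the separate, relaxed molecules of the two sides. The second functional brings a 0.5 kcal/mol reaction energy at M06-2X/6-31G(d)//B3LYP-D3(BJ)/def2-SVP in the gas phase, in electronic energy, between the separate, relaxed molecules of the two sides. The third brings a 0.3 kcal/mol reaction energy at ωB97X-D/def2-SVP//B3LYP-D3(BJ)/def2-SVP in the gas phase, in electronic energy, between the separate, relaxed molecules of the two sides.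

I return to the barriers and set each one against the geometry's own value. I take the other basis set again: in electronic energy in the gas phase, the change from B3LYP-D3(BJ)/def2-SVP to B3LYP-D3(BJ)/6-31G(d)//B3LYP-D3(BJ)/def2-SVP raises the barrier, counted from the separated molecules, by 3.0 kcal/mol. For the second functional, in electronic energy in the gas phase, the change from B3LYP-D3(BJ)/def2-SVP to M06-2X/6-31G(d)//B3LYP-D3(BJ)/def2-SVP raises the barrier, counted from the separated molecules, by 6.2 kcal/mol. For the third, in electronic energy in the gas phase, the change from B3LYP-D3(BJ)/def2-SVP to ωB97X-D/def2-SVP//B3LYP-D3(BJ)/def2-SVP raises the barrier, counted from the separated molecules, by 3.6 kcal/mol.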